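Student: For `CC(=O)[N-:8][N+:1](C)=[CH2:3].Br[C:4]#[CH:5]>>CC(=O)[N:8]1[N:1](C)[CH2:3][C:4](Br)=[CH:5]1`, which bonds have to be made and broken, and how high is the barrier?

Tutor: Two bonds have to be made: C3-C4 and N8-C5. No bond breaks outright. C3-N1 drops to a single bond and C4-C5 drops to a double bond. Let us read that off the structures, one partner at a time.

One partner, `CC(=O)[N-:8][N+:1](C)=[CH2:3]`, holds a chain of three atoms: N8, N1 and C3. N8 bears the acetyl group and the formal negative charge. N1 bears the methyl group and the formal positive charge, and it is double-bonded to C3, a methylene end. The other partner, `Br[C:4]#[CH:5]`, is a small alkyne: C4 carries the bromine, C5 carries the hydrogen, and a triple bond joins them.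

Now look at the product, `CC(=O)[N:8]1[N:1](C)[CH2:3][C:4](Br)=[CH:5]1`, and go round it atom by atom. C3 has kept its two hydrogens and N1, and C4 is its new neighbour. C4 has kept the bromine and C5, and it is now bonded to C3 as well. C5 has kept its hydrogen, and N8 is its new neighbour. N8 still bears the acetyl group and stays joined to N1, which still bears the methyl group. The ring as drawn has five atoms: N8, N1, C3, C4 and C5. Every atom of both partners is still there, nothing leaves, and the product is drawn with no formal charges.

Both new bonds belong to one step, with one saddle point to cross. How high is it?

No structure was relaxed in a solvent: each number there rests on single points at the gas-phase geometries and is set against the gas phase; energies are electronic, at B3LYP-D3(BJ)/def2-SVP, the barrier counted from the complex of the two partners; 0.5 kcal/mol or less counts as about the same. For this step the calculation gives a barrier of 10.4 kcal/mol in the gas phase. In the conductor-like model acetonitrile raises the barrier by 1.1 kcal/mol and toluene raises it by 0.6 kcal/mol. In SMD acetonitrile leaves the barrier unchanged to the tenth of a kcal/mol and toluene lowers it by 0.1 kcal/mol: both count as about the same as in the gas phase. Between the conductor-like model and SMD the barrier differs most for acetonitrile: by 1.1 kcal/mol, SMD's being the lower. Charges are IAO charges. The labelled atoms are N8, N1 and C3 of the chain and C4 and C5 of the alkyne, and at them C3-C4 and N8-C5 form, C3-N1 drops to a single bond and C4-C5 drops to a double bond. The labelled atoms bear 0.18 e less charge, whatever its sign, at the transition state than at the reactant end of the path. Of every 100 steps computed alike whose labelled atoms bear over 0.10 e less charge, signs aside, at the transition state, acetonitrile in the conductor-like model lowers the barrier in 31, leaves it about the same in 36 and raises it in 33: this step is one of the 33 with the higher barrier; in SMD acetonitrile leaves this step's barrier about the same.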